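`C=C(C)[N@@H+:8]([O-:4])[CH3:9]`

The methyl carbon C9 and the oxygen O4 both sit on the nitrogen N8 in `C=C(C)[N@@H+:8]([O-:4])[CH3:9]>>C=C(C)[NH:8][O:4][CH3:9]`, and N8 also carries a hydrogen and an isopropenyl group. In this step a carbon-oxygen bond forms and a carbon-nitrogen bond breaks; the steps of its class, steps that start from one molecule, taken from a public data set and computed anew, all share this pattern of bonds between the same elements. Of a structure only the changing bonds, and which of them have an atom in common, decide on membership; 10 non-hydrogen atoms is the largest member's size. The reactant is an amine oxide in which N8 has four substituents and bears the formal positive charge. O4, attached to N8 alone, bears the formal negative charge, and the two charges stand on neighbouring atoms. C9 has three hydrogens, and its sole bond to a non-hydrogen atom goes to N8. The isopropenyl group is joined to N8 through its central carbon, which holds a methyl group and a double bond to a terminal methylene. The three reacting atoms form a chain, C9 to N8 to O4, with no bond between its ends. C9 is the atom common to the two changing bonds: C9-N8 breaks and C9-O4 forms, and the methyl group passes from N8 to the neighbouring O4. The product `C=C(C)[NH:8][O:4][CH3:9]` has a new methoxy group on N8: O4 now bears C9 and N8, N8 now bears hydrogen, O4 and the isopropenyl group, and neither atom carries a formal charge. The geometries come from B3LYP-D3(BJ)/def2-SVP; the barriers, electronic energies in the gas phase, count from the minimum at the reactant end of the path. This step's barrier is 58.5 kcal/mol at M06-2X/def2-TZVP and 56.2 kcal/mol at ωB97M-V/def2-TZVP: it moves by -2.3 kcal/mol. The 145 steps of its class computed alike show -2.1 kcal/mol in the median for that change, eight of ten between -3.2 kcal/mol and +0.1 kcal/mol: this step lies inside that span. Here the allowance outweighs the class's median move, -2.1 kcal/mol; for a next step of this class computed alike, add the class's median to its barrier at M06-2X/def2-TZVP and allow 2.2 kcal/mol either way for the barrier at ωB97M-V/def2-TZVP: eight of ten or more of the counted steps lay inside. On this step itself the barrier at M06-2X/def2-TZVP lies 2.3 kcal/mol from the one at ωB97M-V/def2-TZVP; the median added brings it to 56.4 kcal/mol, 0.2 kcal/mol away: within the allowance. This step belongs to the 145 steps counted.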